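`Clc1ccc([C:8]#[N+:2][S-:4])cc1.CCO[C:9]#[CH:7]>>CCO[c:9]1[c:8](-c2ccc(Cl)cc2)[n:2][s:4][cH:7]1`

`Clc1ccc([C:8]#[N+:2][S-:4])cc1.C[C:9]#[CH:7]>>C[c:9]1[c:8](-c2ccc(Cl)cc2)[n:2][s:4][cH:7]1`

Taken from left to right as drawn, the one reaction is a 1,3-dipolar cycloaddition of a nitrile sulfide to an alkyne and so is the other.

Both the ethoxy member and the methyl member start from one and the same nitrile sulfide: a chain of C8, N2 and S4, with a chlorophenyl group on C8, a positive formal charge on N2 and a negative formal charge on S4. Its partner on the left-hand side of the ethoxy member is an alkyne with an ethoxy group on C9 and hydrogen on C7. Its partner on the left-hand side of the methyl member is an alkyne with a methyl group on C9 and hydrogen on C7. The right-hand side of each reaction is a single neutral molecule containing a five-membered ring, with C9, C8, N2, S4 and C7 in that sequence around it. Two bonds form in both members: C8-C9 is a new bond and S4-C7 is a new bond, and these join the two molecules of the left-hand side into the ring. The triple bonds drawn between C8 and N2 and between C9 and C7 are gone, each of these atom pairs now being neighbours in the ring, and the formal charges on N2 and S4 are gone as well. The one group that is changed is the substituent on C9: ethoxy in the ethoxy member, methyl in the methyl member. On the left-hand side it sits directly on an atom whose bonds change, the alkyne carbon C9. On the right-hand side it sits on that same atom, now a ring carbon bonded to C8 and C7, the ethoxy group attached through its oxygen and the methyl group through its carbon.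

Lower means further towards the negative; at 1.0 kcal/mol or less apart, two reaction energies are too close to call; one definition serves both members: right-hand side less left-hand side, taken between the separate, relaxed molecules of the two sides; the level B3LYP-D3(BJ)/def2-SVP and electronic energy are common to the four reaction energies; reactants and products keep their gas-phase structures, and the solvent model is applied to these in a single-point calculation.

In the gas phase, -85.4 kcal/mol is computed as the reaction energy of the ethoxy member, -77.2 kcal/mol as that of the methyl member; the difference comes to 8.2 kcal/mol, and the lower value belongs to the ethoxy member.

The reaction energies in a conductor-like polarizable continuum model of acetonitrile are -81.7 kcal/mol (the ethoxy member) and -73.9 kcal/mol (the methyl member): the ethoxy member is lower in reaction energy by 7.8 kcal/mol.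

Run the methyl member's reaction forwards and the ethoxy member's backwards, on paper: the energy of that exchange is the methyl member's reaction energy less the ethoxy member's.

As the medium changes, the ethoxy member's reaction energy shifts by +3.7 kcal/mol, the methyl member's by +3.3 kcal/mol; the difference was +8.2 kcal/mol and becomes +7.8 kcal/mol: a change of 0.4 kcal/mol.

For 363 pairs from 281 reactions of the class, the median shift of a reaction energy is 3.5 kcal/mol in size, the median change of a difference 0.4 kcal/mol; eight in ten differences change by 1.0 kcal/mol or less; ranking is possible in the gas phase for 186 pairs: in the conductor-like model of acetonitrile the ranking comes out the same in 168, opposite in 6, too close to call in 12; that count includes this pair.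

If a further pair from the class is to be judged, no correction is applied: the difference in the gas phase is taken over in the conductor-like model of acetonitrile, and eight times out of ten that misses by 1.0 kcal/mol or less; of the 186 ranked pairs the ranking survives in 168; single reaction energies are shifted at least twice as much, 3.5 kcal/mol against 0.4 kcal/mol in the median; agreement between the two settings is counted; the accuracy of the continuum model is a separate matter.

Held against that rule, this pair's difference changes by 0.4 kcal/mol, within the rule's 1.0 kcal/mol; the ranking is the same both times: the ethoxy member lies lower in the gas phase and in the conductor-like model of acetonitrile.

How often such an estimate holds was counted on some computed cases of the class; for further cases it may hold less often.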